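`O=c1o[cH:4][cH:8][cH:2][c:6]1Cl.c1coc([C:7]#[CH:9])n1`

Note to self, start with what hangs on the reacting atoms: chlorine on C6, right beside the lactone carbonyl carbon; the ring oxygen on C4; the oxazole ring on C7; and a plain hydrogen on C9, the alkyne end: `O=c1o[cH:4][cH:8][cH:2][c:6]1Cl.c1coc([C:7]#[CH:9])n1>>O=C1O[C@H:4]2[CH:8]=[CH:2][C@:6]1(Cl)[CH:9]=[C:7]2c1ncco1`. The step drawn here, read from left to right, is a Diels-Alder reaction of a 2-pyrone with an alkyne.

The left side has two molecules. One is the chlorinated pyrone, a six-membered ring with one oxygen, in which C4, C8, C2 and C6 are the four carbons besides the carbonyl carbon. The other is a terminal alkyne, with C7 and C9 joined by a triple bond and the oxazole attached through its carbon between oxygen and nitrogen. The right side has one molecule, a bridged bicyclic lactone with C4 and C6 as bridgeheads. Three two-atom bridges run between those bridgeheads: C8 and C2, then C7 and C9, then the ring oxygen and the carbonyl carbon.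

Two bonds form. C6-C9 joins the chlorine-bearing carbon to the alkyne end, and C4-C7 joins the oxygen-bearing carbon to the oxazole-bearing alkyne carbon. No bond is gone outright. C8-C4 and C6-C2 each drop to a single bond, and C2-C8 rises to a double bond. C9-C7, triple on the left, is a double bond on the right. In the product C6 has no hydrogen and C4 has one, and both are drawn as stereocentres.

Everything here is at B3LYP-D3(BJ)/def2-SVP in the gas phase, the geometries and harmonic frequencies too; both reaction energies are taken between the separate, relaxed molecules of the two sides, the reactant side's energy being taken off the product side's; in this class two molecules become one. The electronic reaction energy of this step, -41.9 kcal/mol, becomes -38.1 kcal/mol with zero-point energy: the correction amounts to +3.8 kcal/mol. Every vibration keeps some energy even at absolute zero, its zero-point energy; where two molecules join, part of their translation and rotation turns into new vibrations, which add to the product side's zero-point energy. Leaving the class aside and counting all 22,029 computed steps in which two molecules become one, none larger than 28 non-hydrogen atoms, the corrections centre on a median of +4.5 kcal/mol, with four in five between +3.4 kcal/mol and +5.6 kcal/mol; for a step whose class is not counted, that gives: electronic reaction energy plus 4.5 kcal/mol, margin 1.1 kcal/mol. That margin comes from the classes counted, most of them cycloadditions, and holds less often outside them. +4.1 kcal/mol is the median correction of 389 counted steps of this one class; four in five of them lie from +3.7 kcal/mol to +4.6 kcal/mol; this step's own correction lies inside that range. The finer rule puts the reaction energy with zero-point energy of a further step of the class at its electronic reaction energy plus 4.1 kcal/mol, margin 0.5 kcal/mol (how far that range reaches from its median); the margins told here describe the correction's spread, not the reaction energy's accuracy. This step by the coarser rule: -37.4 kcal/mol, against -38.1 kcal/mol from the calculation, a gap of 0.7 kcal/mol, inside that rule's margin of 1.1 kcal/mol. The class's rule, worked likewise: -41.9 kcal/mol plus 4.1 kcal/mol gives -37.8 kcal/mol, 0.3 kcal/mol from the computed -38.1 kcal/mol, inside the class's margin of 0.5 kcal/mol; on this step the class's rule is the closer of the two.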